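`CC(C)(C)[CH:4]=[C:6]=O.COC=[C:7]=[O:2]`

Which bonds have to be made and broken around C4, C6, C7 and O2 in `CC(C)(C)[CH:4]=[C:6]=O.COC=[C:7]=[O:2]>>CO/C=[C:7]1\[C@@H:4](C(C)(C)C)[C:6](=O)[O:2]1`? As drawn, from left to right, this step is a [2+2] cycloaddition of two ketenes to a 4-alkylidene beta-lactone (the diketene type). You need C4-C7, a new bond between the two molecules, and C6-O2, a new bond between them as well. Does anything break outright? No bond is lost: C4-C6 drops to a single bond, and C7-O2 drops to a single bond. Now, what are the molecules? On the left stands `CC(C)(C)[CH:4]=[C:6]=O`, a ketene with a tert-butyl group and a hydrogen on C4; C4 is doubly bonded to C6, and C6 carries its oxygen by a double bond. Beside it stands `COC=[C:7]=[O:2]`, a ketene whose terminal oxygen is O2, doubly bonded to C7; C7 is doubly bonded in turn to a carbon that bears a methoxy group and a hydrogen. On the right stands one molecule, `CO/C=[C:7]1/[O:2][C:6](=O)[C@@H:4]1C(C)(C)C`, with a four-membered ring. What sits on that ring? C4 bears the tert-butyl group and its hydrogen, and you see it drawn as a stereocentre with one configuration. C6 is the carbonyl carbon of the lactone, and O2 is the ring oxygen. C7 carries an exocyclic double bond to the methoxy-bearing carbon, drawn with a defined geometry. All energies are electronic energies in the gas phase; the geometries come from B3LYP-D3(BJ)/def2-SVP and stay the same at both levels; reaction energies are differences between the separate, relaxed molecules of the two sides. For this step the calculation gives a reaction energy of -38.9 kcal/mol at M06-2X/def2-TZVP and of -40.7 kcal/mol at ωB97M-V/def2-TZVP; that is a shift of -1.8 kcal/mol. Over 134 counted steps of this class, shifts run from -2.5 kcal/mol to -1.3 kcal/mol in eight cases of ten, with a median of -1.9 kcal/mol; this step is not among those counted; it lies inside that span. Given a further step of the class, take 1.9 kcal/mol off its reaction energy at M06-2X/def2-TZVP to estimate the one at ωB97M-V/def2-TZVP, usually to within 0.6 kcal/mol (how far the span above reaches from its median); the margin tells how well the one level can stand in for the other in this class, not how accurate either is. Applied to this step, the rule turns -38.9 kcal/mol into -40.8 kcal/mol (less 1.9 kcal/mol); at ωB97M-V/def2-TZVP the calculation gives -40.7 kcal/mol; 0.1 kcal/mol apart, inside the margin.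

How often such an estimate holds was counted on some computed cases of the class; for further cases it may hold less often.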